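I read the drawing: `C/[CH:7]=[CH:4]/[CH:2]=[CH:8]/Cl.Fc1c(F)c(F)c(C[CH:5]=[O:3])c(F)c1F>>C[C@H:7]1[CH:4]=[CH:2][C@@H:8](Cl)[O:3][C@@H:5]1Cc1c(F)c(F)c(F)c(F)c1F`. C8 carries the chlorine. C7, at the other end of the same four-carbon chain, carries the methyl group. C5 is the aldehyde carbon, and next to it stands a methylene link to the pentafluorophenyl ring. O3 is the aldehyde oxygen. I fix the bonds now. C7-C5 forms. C8-O3 forms. C7-C4 drops to a single bond. C2-C8 drops to a single bond. C5-O3 drops to a single bond. C4-C2 rises to a double bond. The product holds a ring of six atoms, and O3 is one of them. As drawn, from left to right, this step is a hetero-Diels-Alder reaction of a diene with a heterodienophile.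

That settles what changes. Now the height of the pass. The saddle point and the minima on both sides were optimised at B3LYP-D3(BJ)/def2-SVP. The calculated saddle point is exo, with the reacting atoms in a ring of six atoms. Every other level here is a single point on those same structures. My questions are plain. How high is the barrier at the level of the geometry? What does each other level give for this one saddle point? How far does each stand from the geometry's own level?

The level is B3LYP-D3(BJ)/def2-SVP in the gas phase, the energies are given in electronic energy and a barrier is counted from the separated molecules, unless something else is named. I begin there: the step needs an 18.8 kcal/mol barrier at B3LYP-D3(BJ)/def2-SVP in the gas phase, in electronic energy, above the separated molecules. Next I take the level that shares this basis set. Here the step has a 17.2 kcal/mol barrier at PBE0-D3(BJ)/def2-SVP//B3LYP-D3(BJ)/def2-SVP in the gas phase, in electronic energy, above the separated molecules. Two levels remain, and they share one basis set. For the first of them the calculation finds a 25.0 kcal/mol barrier at ωB97M-V/def2-TZVP//B3LYP-D3(BJ)/def2-SVP in the gas phase, in electronic energy, above the separated molecules. The second comes out with a 27.5 kcal/mol barrier at ωB97X-D/def2-TZVP//B3LYP-D3(BJ)/def2-SVP in the gas phase, in electronic energy, above the separated molecules.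

Now the other end of the path, the product against the separated reactants. I keep the same order of levels. The geometry's own level assigns the step a -31.7 kcal/mol reaction energy at B3LYP-D3(BJ)/def2-SVP in the gas phase, in electronic energy, between the separate, relaxed molecules of the two sides. Its partner on the same basis set brings a -38.9 kcal/mol reaction energy at PBE0-D3(BJ)/def2-SVP//B3LYP-D3(BJ)/def2-SVP in the gas phase, in electronic energy, between the separate, relaxed molecules of the two sides. The third level brings a -32.1 kcal/mol reaction energy at ωB97M-V/def2-TZVP//B3LYP-D3(BJ)/def2-SVP in the gas phase, in electronic energy, between the separate, relaxed molecules of the two sides. The fourth ends on a -29.4 kcal/mol reaction energy at ωB97X-D/def2-TZVP//B3LYP-D3(BJ)/def2-SVP in the gas phase, in electronic energy, between the separate, relaxed molecules of the two sides.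

Last come the shifts of the barrier, each set against the geometry's own level, in the same order. I state them one at a time. Set against B3LYP-D3(BJ)/def2-SVP, PBE0-D3(BJ)/def2-SVP//B3LYP-D3(BJ)/def2-SVP lowers the barrier, counted from the separated molecules, by 1.6 kcal/mol; both barriers are in electronic energy in the gas phase. Set against B3LYP-D3(BJ)/def2-SVP, ωB97M-V/def2-TZVP//B3LYP-D3(BJ)/def2-SVP raises the barrier, counted from the separated molecules, by 6.2 kcal/mol; both barriers are in electronic energy in the gas phase. Set against B3LYP-D3(BJ)/def2-SVP, ωB97X-D/def2-TZVP//B3LYP-D3(BJ)/def2-SVP raises the barrier, counted from the separated molecules, by 8.7 kcal/mol; both barriers are in electronic energy in the gas phase.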